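`C[N+:7](C)([O-:9])[CH2:2]/[CH:4]=[CH:1]/c1ccccc1Cl>>C[N:7](C)[O:9][C@H:1](c1ccccc1Cl)[CH:4]=[CH2:2]`

`C[N+:7](C)([O-:9])[CH2:2]/[CH:4]=[CH:1]/c1cccc(F)c1>>C[N:7](C)[O:9][C@@H:1](c1cccc(F)c1)[CH:4]=[CH2:2]`

One class holds both reactions shown: taken from left to right as drawn, either one is a [2,3]-Meisenheimer rearrangement of an allylic amine oxide.

Same in both: N7 carries two methyl groups and O9 on each side of the arrow. On the left, for the 2-chlorophenyl member and the 3-fluorophenyl member alike, N7 is also bonded to the methylene carbon C2, and the chain runs from C2 through C4 to C1, with the double bond between C4 and C1. N7 has a positive formal charge, O9 a negative one. On the right stands a neutral molecule with no formal charges: O9 links N7 to C1, and C1 bears a hydrogen, the aryl ring and a vinyl group made of C4 and C2.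

Bond changes, the same for both members: C1-O9 forms. C2-N7 breaks. C1-C4 drops to a single bond. C4-C2 rises to a double bond.

The one changed group is the aryl ring. On each side it sits directly on C1, an atom whose bonds change. In the 2-chlorophenyl member, chlorine is on the ring carbon next to the one attached to C1. In the 3-fluorophenyl member, fluorine is two ring positions away from that attachment carbon.

The structures of reactants and products were optimised once, at B3LYP-D3(BJ)/def2-SVP, and both levels use them; only the level changes; the reaction energies stay electronic and in the gas phase; lower means more negative or less positive, and a lower member is named only where the two differ by more than 1.0 kcal/mol; a reaction energy is, for both members, the difference between the reactant and the product, each at its lowest located minimum, left-hand side subtracted from right-hand side.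

The reaction energies at B3LYP/def2-SVP are -14.6 kcal/mol (the 2-chlorophenyl member) and -13.8 kcal/mol (the 3-fluorophenyl member); neither is named as the lower, since 0.8 kcal/mol is too close to call.

The 2-chlorophenyl member has a reaction energy of -13.8 kcal/mol at B3LYP-D3(BJ)/def2-SVP, the 3-fluorophenyl member one of -12.6 kcal/mol: the 2-chlorophenyl member is lower in reaction energy by 1.2 kcal/mol.

The 3-fluorophenyl member's reaction energy less the 2-chlorophenyl member's equals the energy of an exchange on paper, in which the 3-fluorophenyl member's reaction runs forwards and the 2-chlorophenyl member's backwards.

The 2-chlorophenyl member's reaction energy shifts by +0.8 kcal/mol between B3LYP/def2-SVP and B3LYP-D3(BJ)/def2-SVP; the 3-fluorophenyl member's shifts by +1.2 kcal/mol; the difference between the two changes by 0.4 kcal/mol, from +0.8 kcal/mol to +1.2 kcal/mol.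

In this class, where 128 pairs of 81 reactions are counted, signs aside, the median is 2.2 kcal/mol for a reaction energy's shift and 0.6 kcal/mol for a difference's change, and 1.2 kcal/mol bounds the change in eight pairs out of ten; for the 86 pairs that can be ranked at B3LYP/def2-SVP, the ranking at B3LYP-D3(BJ)/def2-SVP is the same in 72, reversed in none and too close to call in 14; this pair was itself counted for the class.

If a pair is a new one of this class, the difference at B3LYP-D3(BJ)/def2-SVP can be put equal to the one at B3LYP/def2-SVP, a rule that is off by 1.2 kcal/mol or less eight times out of ten; the ranking is kept in 72 of 86 ranked pairs; a difference changes by 0.6 kcal/mol in the median, a reaction energy on its own shifts by 2.2 kcal/mol: at least twice as much; whether either level is right in itself, these counts do not say.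

Held against that rule, this pair's difference changes by 0.4 kcal/mol, within the rule's 1.2 kcal/mol; and a ranking is possible at B3LYP-D3(BJ)/def2-SVP (the 2-chlorophenyl member lower) but not at B3LYP/def2-SVP.

How often such an estimate holds was counted on some computed cases of the class; for further cases it may hold less often.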